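I start with the drawing: `C=CC[N:9]=[N+:3]=[N-:8].C[C:1]#[CH:4]>>C=CC[n:9]1[n:3][n:8][cH:4][c:1]1C`. C1 carries the methyl group. C4 carries a hydrogen. N9 carries the allyl group through its methylene end. N8 is the terminal nitrogen and carries nothing. N3 sits between N9 and N8. The step drawn here, read from left to right, is a 1,3-dipolar cycloaddition of an azide to an alkyne. Partner A is `C=CC[N:9]=[N+:3]=[N-:8]`, which bears N3, N8 and N9, and partner B is `[CH:4]#[C:1]C`, which bears C1 and C4. Which bonds must form? Two: N9-C1 and N8-C4. That closes a ring. The product has a ring of five atoms, with the methyl-bearing carbon right beside the allyl-bearing nitrogen.

What would the structures alone suggest? The forecaster reasoned that the methyl and allyl groups would sit on the same side of the new ring. It concluded that the N9-C1 contact would lag. The forecaster mistakenly thought that N8 would hold the most charge in the azide, whereas in an alkyl azide the substituted nitrogen, here N9, is the most negative. It reasoned that C4 would be the more exposed alkyne carbon. The forecaster expected N8 and C4 to approach closely, with their bond further along than N9-C1. The forecaster judged that the methyl group would polarise the alkyne only weakly. It expected a moderate difference between the two contacts. For the barrier, the forecaster reasoned that an alkyl azide and a simple terminal alkyne would be a sluggish pair. It reasoned that the alkyne would bring no activating group. It expected the methyl and allyl groups to add a little to the climb.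

Now I go to the saddle point. The optimised structure has 2.22 Å for N9-C1 and 2.15 Å for N8-C4 at the transition state. The forecast of 2.30 Å for N9-C1 turned out 0.08 Å too long, which counts as a hit. The forecast of 2.15 Å for N8-C4 turned out exactly right, which counts as a hit. In the finished ring I find N9-C1 at 1.36 Å at the product end of the path and N8-C4 at 1.36 Å.

I switch to the bonding. Charges are IAO charges and bond orders are Wiberg bond orders in the IAO basis, at B3LYP-D3(BJ)/def2-SVP. The saddle point has N9-C1 with a bond order of 0.26 at the transition state and N8-C4 with a bond order of 0.32. N9-C1 stands at 20% of its change in bond order, and N8-C4 stands at 23% of its change in bond order. I note a synchronicity of 0.93 at the transition state. The blind forecast that N8-C4 would be further along than N9-C1 at the transition state does not hold: N8-C4 and N9-C1 are about equally far along at the transition state. Where does this point lie on the path? The saddle point is early. And the shape of the path? Along the path the bonds change in one stage.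

Which partner gives electrons? Partner B has given up 0.03 e of charge at the transition state, and partner A has taken up 0.03 e of charge at the transition state. I check the frontier orbitals next. The gap from the HOMO of partner B to the LUMO of partner A at B3LYP-D3(BJ)/def2-SVP, 6.5 eV, is smaller than the gap from the HOMO of partner A to the LUMO of partner B at B3LYP-D3(BJ)/def2-SVP, 8.4 eV.

Energies now. The level is B3LYP-D3(BJ)/def2-TZVP//B3LYP-D3(BJ)/def2-SVP in the gas phase, the energies are given in free energy (low modes after Grimme, 1 M) and a barrier is counted from the complex of the two partners, unless something else is named. What does the bending cost? Partner A needs 19.2 kcal/mol of electronic energy to distort partner A into its transition-state shape at B3LYP-D3(BJ)/def2-SVP in the gas phase. Partner B needs 7.9 kcal/mol of electronic energy to distort partner B into its transition-state shape at B3LYP-D3(BJ)/def2-SVP in the gas phase. Once bent, the pair has an electronic interaction energy of -13.5 kcal/mol between the two distorted partners at the transition state at B3LYP-D3(BJ)/def2-SVP in the gas phase.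

How high is the climb? The calculation gives a barrier of 23.0 kcal/mol in free energy (low modes after Grimme, 1 M) above the complex of the two partners at B3LYP-D3(BJ)/def2-TZVP//B3LYP-D3(BJ)/def2-SVP in the gas phase. The blind forecast of 28.0 kcal/mol for the barrier in free energy (low modes after Grimme, 1 M) above the complex of the two partners at B3LYP-D3(BJ)/def2-TZVP//B3LYP-D3(BJ)/def2-SVP in the gas phase turned out 5.0 kcal/mol too high. Where does the step end? It ends with a -56.8 kcal/mol reaction energy in free energy (low modes after Grimme, 1 M) between the minima at the two ends of the path at B3LYP-D3(BJ)/def2-TZVP//B3LYP-D3(BJ)/def2-SVP in the gas phase.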